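`COC(=O)[N-:6][N+:7](C)=[CH2:4].N#CC[C:1]#[CH:2]>>COC(=O)[N:6]1[N:7](C)[CH2:4][CH:2]=[C:1]1CC#N`

`COC(=O)[N-:6][N+:7](C)=[CH2:4].Brc1ccc([C:1]#[CH:2])cc1>>COC(=O)[N:6]1[N:7](C)[CH2:4][CH:2]=[C:1]1c1ccc(Br)cc1`

The two reactions shown share their class: either one, taken from left to right as drawn, is a 1,3-dipolar cycloaddition of an azomethine imine to an alkyne.

In both the cyanomethyl member and the 4-bromophenyl member, the left-hand side holds the same azomethine imine. In it, N7 bears a methyl group and a formal positive charge and is doubly bonded to the methylene carbon C4. N6, bonded to N7, bears a methoxycarbonyl group and a formal negative charge. The second molecule on the left-hand side is a terminal alkyne, with hydrogen on C2 and the varied group on C1.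

The right-hand side of each reaction is a single molecule containing a five-membered ring. Its ring atoms run N6, N7, C4, C2, C1 and back to N6. Two bonds form in each reaction: C4-C2 and N6-C1. The C4-N7 double bond drops to a single bond, and the C2-C1 triple bond drops to a double bond. The formal charges on N6 and N7 are gone from the right-hand side.

The one changed group stands directly on C1, on both sides of each reaction, and C1 is an atom whose bonds change. In the cyanomethyl member, a methylene carbon is bonded to C1 and carries the cyano group, one atom away from C1. In the 4-bromophenyl member, a ring carbon is bonded to C1, and the bromine stands on the ring carbon opposite it.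

Lower means more negative or less positive, and a lower member is named only where the two differ by more than 1.0 kcal/mol; the reaction energies compared are electronic ones, for the gas phase; one definition serves both members: right-hand side less left-hand side, taken between the separate, relaxed molecules of the two sides; structures are not part of the comparison: reactants and products are those optimised at B3LYP-D3(BJ)/def2-SVP for both levels.

At M06-2X/def2-TZVP the reaction energy of the cyanomethyl member is -67.6 kcal/mol and that of the 4-bromophenyl member -61.3 kcal/mol; the two differ by 6.3 kcal/mol, with the cyanomethyl member the lower.

At ωB97M-V/def2-TZVP, -71.0 kcal/mol is computed as the reaction energy of the cyanomethyl member, -65.6 kcal/mol as that of the 4-bromophenyl member: the cyanomethyl member is lower in reaction energy by 5.4 kcal/mol.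

On paper, the 4-bromophenyl member's reaction forwards and the cyanomethyl member's backwards add up to an exchange, whose energy is the 4-bromophenyl member's reaction energy less the cyanomethyl member's.

Putting ωB97M-V/def2-TZVP in place of M06-2X/def2-TZVP shifts the cyanomethyl member's reaction energy by -3.4 kcal/mol and the 4-bromophenyl member's by -4.3 kcal/mol; that takes the difference from +6.3 kcal/mol to +5.4 kcal/mol: a change of 0.9 kcal/mol.

The count for this class covers 263 pairs built from 257 reactions: a reaction energy shifts by 3.2 kcal/mol in the median, a difference by 0.3 kcal/mol (sizes only); eight in ten differences change by 0.6 kcal/mol at most; a lower member is named at M06-2X/def2-TZVP in 212 pairs; at ωB97M-V/def2-TZVP that member stays lower in 202, gives way in none, and the call is too close in 10; this pair was itself counted for the class.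

If a further pair from the class is to be judged, the difference at M06-2X/def2-TZVP is kept as the estimate at ωB97M-V/def2-TZVP, with 0.6 kcal/mol either way covering eight cases out of ten; the ranking is kept in 202 of 212 ranked pairs; one reaction energy alone shifts by 3.2 kcal/mol in the median, at least double the 0.3 kcal/mol of a difference; whether either level is right in itself, these counts do not say.

This pair's own difference changes by 0.9 kcal/mol between the two settings, outside the rule's 0.6 kcal/mol; at M06-2X/def2-TZVP as at ωB97M-V/def2-TZVP, the lower reaction energy belongs to the cyanomethyl member.

How often such an estimate holds was counted on some computed cases of the class; for further cases it may hold less often.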